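The molecule `[C@H]1(CC[C@H](CC1)OC[C@@H:3]1[N:7]([C:4](=[O:5])[CH3:6])[CH2:1]CC[C@@H]1[NH:2]S(=O)(=O)CC)C(C)C` has a piperidine ring and a cyclohexane ring, joined by a chain that runs from C3 through a methylene group and an ether oxygen to the cyclohexane. The cyclohexane carries an isopropyl group on the carbon across the ring from that oxygen. N7 sits in the piperidine ring between C1 and C3 and carries an acetyl group, in which C4 holds O5 and the methyl carbon C6. The ring carbon beside C3 bears a sulfonamide nitrogen, which holds H2 and an ethylsulfonyl group.

No bond forms or breaks: this is a turn about the bond from carbon to nitrogen of a tertiary amide. The moving part is C4-N7, and the acetyl group turns about it. The groups beside that bond differ: C1 is a ring methylene, whereas C3 carries the ether chain and stands next to the carbon bearing the sulfonamide. A neural network potential named OrbMol v2 supplied the energies and coordinates. The sulfonamide hydrogen H2 lies on the C3 flank of the ring, and O5 can face either flank.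

The drawing leaves several questions open. Which neighbour of N7 lies on the side of O5 at each end of the motion? How far does the acetyl group turn? What happens to C4-N7 and to the geometry at N7 on the way over? Does H2 stay within reach of O5? What does the passage cost in energy? The potential approximates ωB97M-V in def2-TZVPD.

The side of O5 is held by C3 at the start and by C1 at the end. The torsion angle O5-C4-N7-C1 goes from about 155° through 65° at the saddle to about -5°. The torsion O5-C4-N7-C3 is about 5° at the start, -66° at the transition state and about -175° at the end. At the saddle point both groups on N7 lean toward O5, one on each face of the carbonyl plane. At the transition state C4-N7 is 1.44 Å; it is 1.36 Å at the start and 1.37 Å at the end. The sum of the three bond angles at N7 is 355° at the start, about 340° at the transition state and 359° at the end. C4-O5 goes from 1.23 Å at the start to 1.21 Å at the saddle and to 1.22 Å at the end. At the start C4-C6 is 1.51 Å, at the transition state 1.50 Å, at the end 1.51 Å. The distance H2···O5 goes from 2.1 Å through 2.1 Å at the transition state to 4.1 Å.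

Gas-phase electronic energy is meant, measured from the starting minimum. The path climbs to a saddle point 15.9 kcal/mol above the start. The barrier belongs to a single starting conformer. The step ends 5.0 kcal/mol above its start. The end point sits behind a return barrier of 10.9 kcal/mol. Just one of the two ways over the top was followed.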